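Here is the structure: `C[CH:7](C)[C@H:6]1[CH2:3][O:9][C@@H:2]([O:8]c2cc(F)c(S(=O)(=O)Nc3ncns3)cc2F)[C@H:1]([c:5]2cc(Cl)cc(Cl)c2)[NH:4]1`. Begin at the far end, on the thiadiazole ring, and walk inward. Its carbon carries the nitrogen of a sulfonamide, the sulfur of that group sits on a difluorophenyl ring, and that ring reaches through O8 to C2. You have now arrived at the moving part, the ring C6-C3-O9-C2-C1-N4, a morpholine with O9 and N4 opposite each other. C1 carries a dichlorophenyl ring through C5, C6 carries an isopropyl group through C7, and N4 keeps H4. What happens here is a morpholine ring leaving its chair. Which way does each group point at the outset? In the chair, C7 on C6 is equatorial, O8 on C2 is axial, C5 on C1 is axial and H4 on N4 is axial. The path starts from this chair, which need not be the lower one. From the chair the ring passes to a boat-like form. Both energies and geometries were computed with the neural network potential OrbMol v2.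

The forecaster began from the plain morpholine ring and judged that this chair was already somewhat compromised, which made leaving it cheaper. The dichlorophenyl group on C1 sat axial, in contact with the axial hydrogen on C6 and crowding the nitrogen, and twisting would relieve that strain and lower both the barrier and the end point. Some of that relief, the forecaster reasoned, would be paid back, since O8 on C2 enjoyed the overlap of a ring oxygen lone pair with the exocyclic carbon-oxygen bond, though a twist-boat could keep part of that alignment. O8 and C5 sat anti across C2-C1, and opening that relation toward gauche would bring the two electron-poor aryl rings together, where dispersion could recover a little energy. The isopropyl group on C6 would stay pseudo-equatorial, steering the ring away from flagpole positions at little cost, and H4 on N4 would tilt easily and add almost nothing. Weighing all this, the forecaster placed the barrier slightly below the parent value and the twist-boat some way above the start.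

Gas-phase electronic energy is meant, measured from the starting minimum, where nothing else is named. The ring faces a climb of 6.4 kcal/mol in electronic energy to the saddle point. The path was traced from one starting conformer. Thermal terms give 6.9 kcal/mol as the free energy of activation at 298 K (Grimme's treatment of low modes). Counted from the start, the final form is 4.4 kcal/mol higher in electronic energy. The free energy of the step at 298 K comes to 4.6 kcal/mol. Once there, the ring sits behind a barrier of 2.0 kcal/mol in electronic energy for the way back. The potential approximates ωB97M-V/def2-TZVPD. How does the ring look at the top of the climb? The total pucker of the ring reads 0.51 Å at the transition state, against 0.53 Å in the chair and 0.65 Å in the boat-like form. The total of the bond angles around N4 reads 332° at the transition state, against about 330° in the chair and about 335° in the boat-like form. The other chair lies beyond this step and was not computed. Now set the forecast beside the calculation. For the barrier in electronic energy the guess stood at 9.5 kcal/mol, 3.1 kcal/mol too high. On end minus start in electronic energy the forecaster said 4.0 kcal/mol, which is 0.4 kcal/mol too low.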